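`CC(C)=[C:2](O)/[C:8](=[CH:1]\N)[NH2:3]`

On the drawing, C8 carries an amino group through N3 and a double bond to C1, and C1 carries a second amino group and one hydrogen. The third neighbour of C8 is C2, which bears a hydroxyl group and a double bond to a carbon with two methyl groups. The reaction as drawn is `CC(C)=[C:2](O)/[C:8](=[CH:1]\N)[NH2:3]>>CC(C)=[C:2](O)[CH:1](N)[C-:8]=[NH2+:3]`.

Reading across the arrow, C2-C8 breaks and C2-C1 forms, so C2 moves over to the neighbouring carbon and takes its hydroxyl group and its dimethyl-capped double bond along. C8-C1 drops to a single bond and C8-N3 rises to a double bond. C1 now has four neighbours: its amino group, its hydrogen, C2 and C8. C8 has only C1 and N3 as neighbours, and the drawing puts a formal negative charge on C8 and a formal positive charge on N3.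

The saddle point of this shift has three of the four labelled atoms in a ring, and a bond that changes lies outside it. That saddle point and the minima on both sides were optimised at B3LYP-D3(BJ)/def2-SVP, and every other level here is a single point on those geometries. As someone who plans reactions from drawings, I have three plain questions. How high is the barrier for this shift? How far does that number differ from level to level? And what does the step cost from one end of the path to the other?

What follows is electronic energy at B3LYP-D3(BJ)/def2-SVP in the gas phase wherever nothing else is named, with each barrier counted from the minimum at the reactant end of the path.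

Take the shifts before the barriers. In electronic energy in the gas phase, the change from B3LYP-D3(BJ)/def2-SVP to B3LYP/def2-SVP//B3LYP-D3(BJ)/def2-SVP moves the barrier, counted from the minimum at the reactant end of the path, by 0.2 kcal/mol, which counts as about the same. For the second single point, in electronic energy in the gas phase, the change from B3LYP-D3(BJ)/def2-SVP to M06-2X/def2-TZVP//B3LYP-D3(BJ)/def2-SVP moves the barrier, counted from the minimum at the reactant end of the path, by 0.1 kcal/mol, which counts as about the same. And for the third, in electronic energy in the gas phase, the change from B3LYP-D3(BJ)/def2-SVP to ωB97M-V/def2-TZVP//B3LYP-D3(BJ)/def2-SVP moves the barrier, counted from the minimum at the reactant end of the path, by 0.1 kcal/mol, which counts as about the same.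

Now the height of the climb itself. In the calculation, on the geometries optimised at B3LYP-D3(BJ)/def2-SVP, the saddle point's and those of the minima on both sides, the barrier in electronic energy above the minimum at the reactant end of the path in the gas phase comes to 56.7 kcal/mol at B3LYP-D3(BJ)/def2-SVP, 56.9 kcal/mol at B3LYP/def2-SVP, 56.9 kcal/mol at M06-2X/def2-TZVP and 56.6 kcal/mol at ωB97M-V/def2-TZVP.

The last question concerns the two ends of the path. The step carries a 35.5 kcal/mol reaction energy in electronic energy between the minima at the two ends of the path at B3LYP-D3(BJ)/def2-SVP in the gas phase. Next comes a 35.0 kcal/mol reaction energy in electronic energy between the minima at the two ends of the path at B3LYP/def2-SVP//B3LYP-D3(BJ)/def2-SVP in the gas phase. Then comes a 34.4 kcal/mol reaction energy in electronic energy between the minima at the two ends of the path at M06-2X/def2-TZVP//B3LYP-D3(BJ)/def2-SVP in the gas phase, and the calculation closes with a 31.2 kcal/mol reaction energy in electronic energy between the minima at the two ends of the path at ωB97M-V/def2-TZVP//B3LYP-D3(BJ)/def2-SVP in the gas phase.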